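Picture what the forecaster had on the desk: the two structures, the bonds that change, the level, the medium and the question, and no number from the calculation. You get the same view now: `CO/[CH:1]=[CH:3]/[CH:9]=[CH2:2].O=C1C=CC(=O)[CH:5]=[C:8]1Cl>>CO[C@@H:1]1[CH:3]=[CH:9][CH2:2][C@H:5]2C(=O)C=CC(=O)[C@@:8]12Cl`. The step drawn here, read from left to right, is a Diels-Alder reaction. Partner A is `[CH2:2]=[CH:9]/[CH:3]=[CH:1]/OC`, which bears C1, C2, C3 and C9, and partner B is `O=C1C=CC(=O)[C:8](Cl)=[CH:5]1`, which bears C5 and C8.

Read the drawing with me. Partner A is a chain of four carbons, C1, C3, C9 and C2 in that order, with a methoxy group on C1. Partner B is a six-membered ring with two carbonyl groups, a chlorine on C8 and a hydrogen on C5. What must happen? Two bonds form, C2-C5 and C1-C8, and a new six-membered ring closes onto the old one. Along the chain, C9-C3 rises to a double bond, while C2-C9 and C3-C1 each drop to a single bond. In the ring of partner B, C5-C8 drops to a single bond.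

Now, what would you make of this with no computer at hand? The forecaster reasoned that the methoxy group on C1 would donate electron density along the chain. It reasoned that this density would gather at the far end, on C2. The forecaster judged that the two carbonyl groups would make partner B strongly electron-poor. It argued that C5 should be the most electrophilic site, since C5 would have no substituent to share the developing charge. So C2-C5 should be short and fairly advanced, and C1-C8 should be long and barely begun. The forecaster guessed a length for each of these two bonds. What about the look of the transition state? The forecaster concluded that the transition state would be early. It expected a geometry closer to loosely associated reactants than to the product. And the height of the pass? The forecaster reasoned that charge transfer between two well-matched partners would ease the approach, and it guessed a figure for the barrier from that.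

Now the calculation, one item at a time. How long is the bond between C2 and C5 at the saddle point? The optimised structure has a C2-C5 distance of 1.98 Å at the transition state. The forecast of 2.08 Å for C2-C5 was 0.10 Å too long, which counts as a hit. And the other forming bond? The same structure has a C1-C8 distance of 2.69 Å. The forecast of 2.72 Å for C1-C8 was 0.03 Å too long, which counts as a hit. For scale, the path ends with a C2-C5 distance of 1.53 Å at the product end of the path and a C1-C8 distance of 1.56 Å.

You can also follow these bonds through their electrons. Charges are IAO charges and bond orders are Wiberg bond orders in the IAO basis, at B3LYP-D3(BJ)/def2-SVP. The saddle point carries C2-C5 with a bond order of 0.52 at the transition state and C1-C8 with a bond order of 0.15. How far along the way is that? C2-C5 has covered 52% of the way to its product bond order, and C1-C8 has covered 16% of the way to its product bond order. The two forming bonds have made 34% of their change in bond order on average. The blind forecast that the transition state would be early holds: the transition state is early. Along the path C2-C5 changes before C1-C8, and along the path the bonds change in one stage. What of the bonds inside the chain? At the saddle point you find C9-C3 with a bond order of 1.42 at the transition state, C2-C9 with a bond order of 1.36 and C3-C1 with a bond order of 1.42. In the ring of partner B you find C5-C8 with a bond order of 1.32.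

Turn now to the energies. What follows is electronic energy at ωB97X-D/def2-SVP on geometries from B3LYP-D3(BJ)/def2-SVP in the gas phase, with each barrier counted from the separated molecules, wherever nothing else is named. The transition state computed for this step is the exo one. How do the orbitals of the two partners line up? The calculation places the HOMO of partner A at -5.8 eV at B3LYP-D3(BJ)/def2-SVP and the LUMO of partner B at -3.9 eV at B3LYP-D3(BJ)/def2-SVP. The gap from the HOMO of partner B to the LUMO of partner A at B3LYP-D3(BJ)/def2-SVP, 7.3 eV, is larger than the gap from the HOMO of partner A to the LUMO of partner B at B3LYP-D3(BJ)/def2-SVP, 1.9 eV.

What does it cost to bend the two molecules into shape? The electronic distortion energy of partner A at B3LYP-D3(BJ)/def2-SVP in the gas phase, 20.9 kcal/mol, is larger than that of partner B, 13.1 kcal/mol. Against that bill stands an electronic interaction energy of -28.3 kcal/mol between the two distorted partners at the transition state at B3LYP-D3(BJ)/def2-SVP in the gas phase. For the step as a whole, the calculation has a -43.1 kcal/mol reaction energy at ωB97X-D/def2-SVP//B3LYP-D3(BJ)/def2-SVP in the gas phase, in electronic energy, between the separate, relaxed molecules of the two sides.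

So how high is the pass? One figure is a 5.8 kcal/mol barrier at B3LYP-D3(BJ)/def2-SVP in the gas phase, in electronic energy, above the separated molecules. Next comes a 10.1 kcal/mol barrier at ωB97X-D/def2-SVP//B3LYP-D3(BJ)/def2-SVP in the gas phase, in electronic energy, above the separated molecules. The blind forecast of 12.0 kcal/mol for the barrier in electronic energy above the separated molecules at ωB97X-D/def2-SVP//B3LYP-D3(BJ)/def2-SVP in the gas phase was 1.9 kcal/mol too high, which counts as a hit.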